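Question: how does the ethyl group of `CCn1ccnc1` travel from the ring nitrogen to the neighbouring ring carbon to give `CC[C@@H]1C=NC=N1`, and where on that path is the top of the climb?

Start with the drawing, `C[CH2:7][n:6]1[cH:4][n:1][cH:3][cH:9]1>>C[CH2:7][C@@H:9]1[CH:3]=[N:1][CH:4]=[N:6]1`. The reactant is a five-membered ring made of two nitrogens and three carbons. N6 carries the ethyl group through its methylene carbon C7. On one side of N6 stands C9, a ring carbon with one hydrogen; on the other side stands C4, which lies between the two nitrogens. In the product C7 is attached to C9, which now has four single bonds and is a stereocentre, while N6 has no substituent outside the ring. So C7-N6 breaks and C7-C9 forms. The double bonds of the ring are redrawn around them: N6-C4 and N1-C3 rise to double bonds, and C9-C3 and N1-C4 drop to single bonds. Nothing enters the molecule and nothing leaves it.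

What would one expect from these structures alone? The forecaster pictured C7 bridging the N6 and C9 edge, partly bound to both atoms. It reasoned that the shift should cost the ring its cyclic delocalisation. The forecaster thought that a primary alkyl group would bring nothing to stabilise such a bridge, so the barrier should be very high. The forecaster judged the product to lie well above the reactant, and it concluded that the transition state should therefore be late. Since C7 was thought to stay bound to both neighbours throughout, the forecaster expected the two bonds to change together. It expected a single stage with no intermediate.

Now follow the path from the reactant end. Two conventions are needed. For the energies, barriers are counted from the minimum at the reactant end of the path; unless something else is named they are given in electronic energy, in the gas phase, at B3LYP-D3(BJ)/def2-SVP. For the bonding, charges are IAO charges and bond orders are Wiberg bond orders in the IAO basis.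

Look at the methylene carbon and its two ring partners near the start of the stretch: at 2% of the stretch of the path in which the bonds change the electronic energy at B3LYP-D3(BJ)/def2-SVP in the gas phase is 34.1 kcal/mol above the minimum at the reactant end of the path, with C7-C9 at 2.26 Å (bond order 0.03), C7-N6 at 1.57 Å (0.90).

The next place to look is the top of the profile, again at the two distances from C7. There, at 49% of that stretch the energy is 66.6 kcal/mol, with C7-C9 at 2.12 Å (bond order 0.35), C7-N6 at 2.03 Å (0.41). In terms of position, the transition state comes at 51% of the stretch of the path in which the bonds change. A look at the two bonds of C7 at this place tells that at the transition state, C7-N6 is further along than C7-C9.

How high is the climb? The path's own level yields a barrier in electronic energy above the minimum at the reactant end of the path at B3LYP-D3(BJ)/def2-SVP in the gas phase that comes to 66.6 kcal/mol. A single-point refinement on the same geometries leads to a barrier in electronic energy above the minimum at the reactant end of the path at ωB97M-V/def2-TZVP//B3LYP-D3(BJ)/def2-SVP in the gas phase that comes to 64.5 kcal/mol.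

What remains is the account of the forecast. On the height, the blind forecast of 72.0 kcal/mol for the barrier in electronic energy above the minimum at the reactant end of the path at B3LYP-D3(BJ)/def2-SVP in the gas phase lies 5.4 kcal/mol over the calculated value. The blind forecast that the transition state would be late does not hold: judged by how far the bond changes have come, the transition state is central. As for the sequence of C7-N6 and C7-C9, the forecast that the two bonds would change together along the path has the numbers leaning against it: they put C7-N6 ahead, though not by enough on every measure for a firm call. Concerning the shape of the profile: the forecast that the path would run in one stage holds: the path has a single stage.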